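`Cl/[CH:2]=[CH:4]/[CH:3]=[CH2:9].NC(=O)[CH:5]=[CH2:1]`

Before any number is quoted, what has to be known is where the bonds change. The reacting atoms make a ring of six: C1, C5, C2, C4, C3 and C9. Four of them come from the diene `Cl/[CH:2]=[CH:4]/[CH:3]=[CH2:9]`, which carries chlorine on C2 and has its methylene end at C9. The other two come from `NC(=O)[CH:5]=[CH2:1]`, where C5 bears the amide group and C1 is the free methylene end.

Read from the drawn structures, C9-C1 forms and C2-C5 forms, and these two new bonds close the six-membered carbocycle of `NC(=O)[C@H:5]1[C@@H:2](Cl)[CH:4]=[CH:3][CH2:9][CH2:1]1`. Inside the diene, C9-C3 drops to a single bond and C4-C2 drops to a single bond, while C3-C4 rises to a double bond. In the other partner C1-C5 drops to a single bond. The transition state is endo, with the diene s-cis.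

How high is the climb to this saddle point? The question has no meaning until it is settled from where the climb is counted, in what kind of energy, in which medium, and by which method. The convention comes before the number: barriers are counted from the separated molecules; unless something else is named they are given in electronic energy, in the gas phase, at ωB97M-V/def2-TZVP//B3LYP-D3(BJ)/def2-SVP.

On those terms the calculation finds a barrier of 16.2 kcal/mol in electronic energy above the separated molecules at ωB97M-V/def2-TZVP//B3LYP-D3(BJ)/def2-SVP in the gas phase.

Is that one number the barrier of this saddle point, or one of several? A sceptic asks what the very same geometries give when only the method is exchanged. Side by side, keeping the structures of the saddle point and of the minima on both sides as B3LYP-D3(BJ)/def2-SVP gave them, the barrier in electronic energy above the separated molecules in the gas phase is 8.8 kcal/mol at B3LYP-D3(BJ)/def2-SVP, 11.6 kcal/mol at M06-2X/6-31G(d), 15.0 kcal/mol at M06-2X/def2-TZVP, 15.9 kcal/mol at ωB97X-D/6-311+G(d,p) and 16.2 kcal/mol at ωB97M-V/def2-TZVP.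

How does each value stand against the method that produced the geometry itself? For one of them, going from B3LYP-D3(BJ)/def2-SVP to M06-2X/6-31G(d)//B3LYP-D3(BJ)/def2-SVP, in electronic energy in the gas phase, raises the barrier, counted from the separated molecules, by 2.8 kcal/mol. With the same functional and another basis, going from B3LYP-D3(BJ)/def2-SVP to M06-2X/def2-TZVP//B3LYP-D3(BJ)/def2-SVP, in electronic energy in the gas phase, raises the barrier, counted from the separated molecules, by 6.2 kcal/mol. And for the remaining functional with such a comparison, going from B3LYP-D3(BJ)/def2-SVP to ωB97X-D/6-311+G(d,p)//B3LYP-D3(BJ)/def2-SVP, in electronic energy in the gas phase, raises the barrier, counted from the separated molecules, by 7.2 kcal/mol.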